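The bonds to be made and broken are read from the reaction as drawn, `COc1cccc([C:4]#[N+:3][CH-:1][C:2](C#N)=[CH2:5])c1>>COc1cccc([C:4]2=[N:3][CH:1]=[C:2](C#N)[CH2:5]2)c1`. As drawn, from left to right, this step is a 1,5-electrocyclisation of a C-vinyl nitrile ylide. One bond has to be made, C4-C5, and the drawing marks no link between two atoms as broken. The reactant `[CH2:5]=[C:2](C#N)[CH-:1][N+:3]#[C:4]c1cccc(OC)c1` is an open chain of five reacting atoms, in the order C4, N3, C1, C2, C5. C4 is joined to N3 by a triple bond and carries a benzene ring, which has a methoxy group meta to C4. N3 bears the formal positive charge. C1, with one hydrogen, bears the formal negative charge. C2 carries a cyano group and is joined by a double bond to C5, a terminal methylene carbon with two hydrogens. The product `COc1cccc([C:4]2=[N:3][CH:1]=[C:2](C#N)[CH2:5]2)c1` is a neutral molecule with a five-membered ring of four carbons and one nitrogen, and no atom in it has a formal charge. The new bond C4-C5 joins the aryl-bearing carbon to the methylene end of the chain. On this side C4-N3 is a double bond, C2-C5 is a single bond, and C1-C2, a single bond in the reactant, is a double bond. The two ring double bonds are linked through N3. C5 is the one ring atom with no double bond, and it stands between the two substituted ring carbons, C4 with its aryl group and C2 with its cyano group. The geometries come from B3LYP-D3(BJ)/def2-SVP and stay the same at both levels; each reaction energy is taken between the reactant and the product, each at its lowest located minimum; the comparison is of electronic energies in the gas phase. For this step the calculation gives a reaction energy of -46.6 kcal/mol at B3LYP-D3(BJ)/def2-SVP and of -53.6 kcal/mol at ωB97M-V/def2-TZVP; that is a shift of -7.0 kcal/mol. Among the 145 steps counted for this class, the median shift is -8.9 kcal/mol, with eight of ten between -9.8 kcal/mol and -7.4 kcal/mol; this step, one of those counted, lies over that span. For a further step of this class, take 8.9 kcal/mol off its reaction energy at B3LYP-D3(BJ)/def2-SVP to estimate the one at ωB97M-V/def2-TZVP, allowing 1.5 kcal/mol, as far as that span reaches from the median; such a margin covers the move from one level to the other and says nothing of the error left at the second. Applied to this step, the rule turns -46.6 kcal/mol into -55.5 kcal/mol (less 8.9 kcal/mol), against -53.6 kcal/mol at ωB97M-V/def2-TZVP; the difference, 1.9 kcal/mol, is outside the margin; if the 8.9 kcal/mol is left out, the gap comes to 7.0 kcal/mol.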